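`C/[CH:8]=[CH:3]/[CH2:5][CH2:7]/[CH:1]=[CH:6]/C(N)=O>>C[C@@H:8]([CH:3]=[CH2:5])[C@@H:6](C(N)=O)[CH:1]=[CH2:7]`

`C/[CH:8]=[CH:3]/[CH2:5][CH2:7]/[CH:1]=[CH:6]/C1OCCO1>>C[C@@H:8]([CH:3]=[CH2:5])[C@@H:6](C1OCCO1)[CH:1]=[CH2:7]`

Each of the two reactions drawn here, read from left to right, is a Cope rearrangement.

Both reactions share one carbon skeleton. Each starting material is an open chain with two carbon-carbon double bonds, C8-C3 and C1-C6, and the two methylene carbons C5 and C7 link them. C8 carries a methyl group in both. On the bench drawing, the work of the reaction is the same in each case: a new bond forms between the two ends of the old double bonds, C8-C6, and the C5-C7 bond breaks. C3-C5 rises to a double bond and C7-C1 rises to a double bond. C8-C3 drops to a single bond, and C1-C6 drops to a single bond.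

The one group that differs sits on C6, an atom that gains a bond: it is one end of C8-C6. In the carbamoyl member that group is a primary amide, its carbonyl carbon bonded to C6. In the 1,3-dioxolan-2-yl member it is a saturated ring of five atoms, two oxygens and three carbons, attached to C6 through the carbon between the two oxygens. The group's own bonds stay as they are in both reactions.

Each product is a new open-chain diene with C8-C6 at its centre. C8 bears the methyl group and a vinyl group made of C3 and C5. C6 bears the varied group and a vinyl group made of C1 and C7.

All barriers here are electronic energies from one level, B3LYP-D3(BJ)/def2-SVP; two barriers that lie 1.0 kcal/mol or less apart count as too close to call; the energies in both media rest on the geometries optimised in the gas phase; for either member a barrier is the height above the reactant at its lowest located minimum.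

The carbamoyl member's barrier stands at 32.1 kcal/mol and the 1,3-dioxolan-2-yl member's at 35.8 kcal/mol in the gas phase; between the two lies a gap of 3.7 kcal/mol, the carbamoyl member being the lower.

In a conductor-like polarizable continuum model of toluene the barrier is 32.3 kcal/mol for the carbamoyl member and 35.9 kcal/mol for the 1,3-dioxolan-2-yl member; the gap is 3.6 kcal/mol, and the lower barrier is the carbamoyl member's.

With the change of medium the carbamoyl member's barrier moves by +0.2 kcal/mol and the 1,3-dioxolan-2-yl member's by +0.1 kcal/mol; the gap, the 1,3-dioxolan-2-yl member's barrier less the carbamoyl member's, goes from +3.7 kcal/mol to +3.6 kcal/mol: a move of 0.1 kcal/mol.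

Among 249 counted pairs that 192 reactions of the class form, a single barrier moves by a median of 0.1 kcal/mol, the gap of a pair by a median of 0.1 kcal/mol, signs left aside; eight of ten gaps keep within 0.3 kcal/mol; where the gap is called in the gas phase, in 150 pairs, the order holds in the conductor-like model of toluene in 146, turns in none and is too close to call in 4; this pair is among those counted.

Where a further pair of the class comes in, the gap in the conductor-like model of toluene is estimated as the gap in the gas phase, plus or minus 0.3 kcal/mol in eight cases of ten; a barrier by itself moves by 0.1 kcal/mol in the median, no further than a gap (0.1 kcal/mol); what is counted is how the change of medium carries through a pair, not the error of the continuum model.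

Worked on this pair: a move of 0.1 kcal/mol, within the 0.3 kcal/mol that eight of ten keep; the carbamoyl member has the lower barrier in the gas phase and in the conductor-like model of toluene alike: the order holds.

How often such an estimate holds was counted on some computed cases of the class; for further cases it may hold less often.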